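The first thought on seeing `C[C:1][Cl:4].Cc1ccc([SiH:5](C)C)cc1>>Cc1ccc([Si:5](C)(C)[C@@H:1](C)[Cl:4])cc1` goes to the carbon that carries just two bonds, one to a methyl group and one to chlorine. The step drawn here, read from left to right, is an insertion of a singlet carbene into the Si-H bond of a hydrosilane. Partner A is `C[C:1][Cl:4]`, which bears C1 and Cl4, and partner B is `Cc1ccc([SiH:5](C)C)cc1`, which bears H5 and Si5. The silicon of partner B bears two methyl groups, a para-tolyl ring and H5, and the six-membered ring has its own methyl group opposite the silicon. Reading across the arrow, C1 ends up with four neighbours: its methyl group, Cl4, Si5 and the former H5. The silicon keeps its two methyl groups and its ring. So C1-Si5 forms, C1-H5 forms and Si5-H5 breaks, all in the same step.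

The forecaster pictured the two-bonded carbon attacking the silane. It reasoned that Si5-H5 would be polarized toward hydrogen. It expected the hydride-like H5 to be drawn toward the empty orbital on C1. The forecaster thought that the lone pairs of Cl4 would feed that empty orbital and temper the carbene. It argued that this tempering should keep the barrier finite. On the other partner, the two methyl groups and the para-tolyl ring should make H5 more hydridic. The forecaster reasoned that the same groups would help Si5 bear positive charge. It expected both effects to lower the barrier. The forecaster judged that a stabilised carbene meeting an activated silane would give a low barrier. The forecaster inferred an early transition state from that low barrier. At such a point Si5-H5 should be slightly lengthened from its normal length. The forecaster reasoned that C1-Si5 would still be long, beyond a bonding contact. It thought that this bond would close mainly once the barrier was crossed.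

Now the calculation, starting with the energy. What follows is electronic energy at ωB97M-V/def2-TZVP on geometries from B3LYP-D3(BJ)/def2-SVP in the gas phase wherever nothing else is named, with each barrier counted from the complex of the two partners. How high is the pass? Keeping the structures of the saddle point and of the minima on both sides as B3LYP-D3(BJ)/def2-SVP gave them, the barrier in electronic energy above the complex of the two partners in the gas phase is 2.6 kcal/mol at B3LYP-D3(BJ)/def2-SVP, 1.6 kcal/mol at PBE0-D3(BJ)/def2-SVP, 1.0 kcal/mol at PBE0-D3(BJ)/def2-TZVP, 3.1 kcal/mol at ωB97X-D/6-311+G(d,p) and 2.3 kcal/mol at ωB97M-V/def2-TZVP. The blind forecast of 4.0 kcal/mol for the barrier in electronic energy above the complex of the two partners at ωB97M-V/def2-TZVP//B3LYP-D3(BJ)/def2-SVP in the gas phase came out 1.7 kcal/mol too high, which counts as a hit.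

What does reaching the top cost each molecule, and what does it pay back? The electronic distortion energy of partner A at B3LYP-D3(BJ)/def2-SVP in the gas phase, 0.3 kcal/mol, and that of partner B, 1.2 kcal/mol, are about the same. Beside those two costs stands an electronic interaction energy of -7.8 kcal/mol between the two distorted partners at the transition state at B3LYP-D3(BJ)/def2-SVP in the gas phase. For the frontier orbitals of the pair, the gap from the HOMO of partner A to the LUMO of partner B at B3LYP-D3(BJ)/def2-SVP, 5.7 eV, is larger than the gap from the HOMO of partner B to the LUMO of partner A at B3LYP-D3(BJ)/def2-SVP, 4.0 eV. Over the whole step, the calculation has a reaction energy in electronic energy between the minima at the two ends of the path at ωB97M-V/def2-TZVP//B3LYP-D3(BJ)/def2-SVP in the gas phase that comes to -85.7 kcal/mol.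

Next comes the geometry at the top of the pass, one bond at a time. For the new carbon-silicon bond, the optimised structure has C1-Si5 at 2.77 Å at the transition state, set against C1-Si5 at 1.91 Å at the product end of the path. The blind forecast of 2.75 Å for C1-Si5 at the transition state came out 0.02 Å too short, which counts as a hit. The new bond from carbon to hydrogen shows C1-H5 at 2.10 Å, set against C1-H5 at 1.10 Å at the product end of the path. The silicon-hydrogen bond, the one that must break, appears as Si5-H5 at 1.49 Å at the reactant end of the path and then as Si5-H5 at 1.51 Å at the transition state. The forecast of 1.60 Å for Si5-H5 came out 0.09 Å too long, which counts as a hit.

Lengths are one measure, and electrons give another. The charges are IAO charges and the bond orders are of Wiberg's kind, in the IAO basis, at B3LYP-D3(BJ)/def2-SVP. Between the two molecules, partner B has given up 0.05 e of charge at the transition state, and partner A has taken up 0.05 e of charge at the transition state. Turning to the two new bonds, the bond order of C1-Si5 at the transition state, 0.13, and that of C1-H5, 0.11, are about the same. The bond that must break still carries a bond order of 0.80 for Si5-H5 at the transition state. The bond to chlorine, which stays in place in the drawing, carries a bond order of 1.26 for C1-Cl4.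

How far have the three drawn changes come? C1-Si5 has made 13% of its change in bond order, C1-H5 has made 11% of its change in bond order, and Si5-H5 has made 13% of its change in bond order. On average the three forming and breaking bonds stand at 13% of their change in bond order. The blind forecast that the transition state would be early holds: this is an early transition state.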